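What barrier does this step have in two kinds of calculation on one set of geometries, where does it stand among steps of its class, and what allowance carries over to a next step? In `CC(=O)N(C)[CH:3]=[CH2:7]`, the reacting carbon C3 carries one hydrogen and an amide nitrogen, and that nitrogen bears a methyl group and an acetyl group; C7 is the methylene end of the double bond to C3. In `[CH:2]#[N+:4][CH2-:1]`, C2 bears one hydrogen and a triple bond to N4, which has the formal positive charge, while C1 is a methylene carbon on N4 with the formal negative charge. The step as drawn is `[CH:2]#[N+:4][CH2-:1].CC(=O)N(C)[CH:3]=[CH2:7]>>CC(=O)N(C)[C@@H:3]1[CH2:1][N:4]=[CH:2][CH2:7]1`. The step drawn here, read from left to right, is a 1,3-dipolar cycloaddition of a nitrile ylide to an alkene. Two bonds form, C2-C7 and C1-C3, and C7-C3 drops to a single bond. The product `CC(=O)N(C)[C@H:3]1[CH2:7][CH:2]=[N:4][CH2:1]1` has a new five-membered ring with one nitrogen and carries no formal charge. In that ring, N4 has a double bond to C2, and C2 now bears C7. C3 now bears C1 and is a stereocentre as drawn. Counted from the separated molecules: electronic energies, gas phase, geometries from B3LYP-D3(BJ)/def2-SVP throughout. From B3LYP-D3(BJ)/def2-SVP to ωB97M-V/def2-TZVP this step's barrier goes from 7.7 kcal/mol to 10.9 kcal/mol: by +3.2 kcal/mol. In its class, 250 steps computed alike, the same change comes to +2.9 kcal/mol in the median and to between +2.4 kcal/mol and +3.5 kcal/mol in eight of ten: this step lies inside that span. What carries over to a next step computed alike is the barrier at B3LYP-D3(BJ)/def2-SVP plus the class's median, with an allowance of 0.6 kcal/mol, as an estimate of the barrier at ωB97M-V/def2-TZVP: no fewer than eight of ten counted steps lay within the allowance. By themselves this step's two barriers differ by 3.2 kcal/mol; counting the median in, the sum is 10.6 kcal/mol, the distance 0.3 kcal/mol: within the allowance. This step belongs to the 250 steps counted.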